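The bonds to be made and broken are read off the labelled atoms of `CC(=O)O[C:1]1=[C:5](C)[C:2](=[O:3])[C:10](=[O:4])[O:9]1>>CC(=O)O[C:1]([C:5](C)=[C:2]=[O:3])=[O:9].[C-:10]#[O+:4]`. As drawn, from left to right, this step is a loss of carbon monoxide from a furan-2,3-dione to an alpha-oxoketene. The reactant `CC(=O)O[C:1]1=[C:5](C)[C:2](=[O:3])[C:10](=[O:4])[O:9]1` is a five-membered ring of O9, C1, C5, C2 and C10, with one ring oxygen and four ring carbons. C1 is bonded to O9 and C5 and bears an acetoxy group through that group's single-bonded oxygen. C5 is joined to C1 by the one carbon-carbon double bond of the ring and bears a methyl group. C2 and C10 are neighbouring carbonyl carbons: C2 bears O3, C10 bears O4, and C10 closes the ring through its bond to O9. Two bonds break, O9-C10 and C10-C2. Both belong to C10, so that carbon departs from the ring with O4 as its one remaining partner. C10-O4 rises to a triple bond, and this pair of atoms is the carbon monoxide `[C-]#[O+]`. O9-C1 rises to a double bond. C5-C1 drops to a single bond. C2-C5 rises to a double bond. What is new in `CC(=O)O[C:1](=[O:9])[C:5](C)=[C:2]=[O:3]` is an open chain: C1 is a carbonyl carbon bearing O9 and the acetoxy group, and C2 is the central carbon of a ketene unit between C5 and O3, with the methyl group on C5. One molecule enters the step as drawn, and two molecules stand on the right-hand side. B3LYP-D3(BJ)/def2-SVP, gas phase, for energies, geometries and harmonic frequencies alike; in this class one molecule passes through the saddle point, and both barriers count from the reactant at its lowest located minimum. The energy that vibrations keep at absolute zero, the zero-point energy, differs between starting point and saddle point: that difference is added. A correction of -2.6 kcal/mol leads from 22.8 kcal/mol in electronic energy to 20.2 kcal/mol with zero-point energy. 313 reactions of the class are counted: their median correction is -2.8 kcal/mol, and four of five run from -3.0 kcal/mol to -2.5 kcal/mol. Among these reactions a correction of -2.8 kcal/mol brought the electronic barrier to the one with zero-point energy, within a margin of 0.3 kcal/mol, in at least four cases in five. 22.8 kcal/mol less 2.8 kcal/mol leaves 20.0 kcal/mol; computed: 20.2 kcal/mol; the gap, 0.2 kcal/mol, lies inside the margin.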